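The 3-thienyl member: `CCC[C:3]#[N+:9][S-:2].c1cc([CH:5]=[CH2:8])cs1>>CCC[C:3]1=[N:9][S:2][CH2:8][C@@H:5]1c1ccsc1`

The methylthio member: `CCC[C:3]#[N+:9][S-:2].CS[CH:5]=[CH2:8]>>CCC[C:3]1=[N:9][S:2][CH2:8][C@@H:5]1SC`

The pair shown is made of two reactions of a single class: from left to right as drawn, a 1,3-dipolar cycloaddition of a nitrile sulfide to an alkene each time.

One change separates the two structures: the group on C5 is a 3-thienyl ring in the 3-thienyl member and a methylthio group in the methylthio member. Left-hand side, both members: two molecules. One is the nitrile sulfide, with a propyl chain on C3, C3 triple-bonded to N9 and N9 bonded to S2; the positive formal charge stands on N9, the negative one on S2. The other is an alkene, C5 double-bonded to the terminal methylene carbon C8. Right-hand side, both members: one molecule, built on a five-membered ring of C3, N9, S2, C8 and C5. Two bonds form, C3-C5 and S2-C8. C5-C8 drops to a single bond. C3-N9, triple on the left, is drawn double on the right, and both formal charges are gone. No bond breaks. The changed group is bonded directly to C5, an atom whose bonds change: on the left C5 is an alkene carbon, on the right a ring carbon between C3 and C8. The 3-thienyl ring is attached through one of its carbons, the methylthio group through its sulfur.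

The four reaction energies are electronic energies, computed for the gas phase; reactants and products keep the structures optimised at B3LYP-D3(BJ)/def2-SVP, at whichever level their energy is computed; one definition serves both members: right-hand side less left-hand side, taken between the separate, relaxed molecules of the two sides; lower means more negative or less positive, and a lower member is named only where the two differ by more than 1.0 kcal/mol.

The 3-thienyl member's reaction energy at B3LYP/def2-SVP amounts to -31.2 kcal/mol, the methylthio member's to -33.6 kcal/mol; the difference comes to 2.4 kcal/mol, and the lower value belongs to the methylthio member.

Taken at B3LYP-D3(BJ)/def2-SVP, the reaction energy is -41.8 kcal/mol in the 3-thienyl member's case and -43.2 kcal/mol in the methylthio member's; the methylthio member's reaction energy is the lower of the two, by 1.4 kcal/mol.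

The difference, the methylthio member's reaction energy less the 3-thienyl member's, is itself a reaction energy: that of a formal exchange, the methylthio member's reaction run forwards and the 3-thienyl member's run backwards.

As the level changes, the 3-thienyl member's reaction energy shifts by -10.6 kcal/mol, the methylthio member's by -9.6 kcal/mol: the difference goes from -2.4 kcal/mol to -1.4 kcal/mol, a change of 1.0 kcal/mol.

From 621 reactions of this class 1,131 pairs were formed and counted: signs aside, the median is 10.1 kcal/mol for a reaction energy's shift and 0.9 kcal/mol for a difference's change, and 1.9 kcal/mol bounds the change in eight pairs out of ten; a lower member is named at B3LYP/def2-SVP in 879 pairs; at B3LYP-D3(BJ)/def2-SVP that member stays lower in 792, gives way in 6, and the call is too close in 81; that count includes this pair.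

On a further pair from this class, the difference at B3LYP-D3(BJ)/def2-SVP can be put equal to the one at B3LYP/def2-SVP, a rule that is off by 1.9 kcal/mol or less eight times out of ten; the lower member stays the lower in 792 of 879 pairs that can be ranked; single reaction energies are shifted at least twice as much, 10.1 kcal/mol against 0.9 kcal/mol in the median; the accuracy of either level is not what these counts test.

For this pair the rule is off by 1.0 kcal/mol, a miss within the 1.9 kcal/mol that covers eight pairs in ten; the methylthio member stays the lower member, at B3LYP/def2-SVP and at B3LYP-D3(BJ)/def2-SVP.

How often such an estimate holds was counted on some computed cases of the class; for further cases it may hold less often.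

With the geometries unchanged, a better level, ωB97M-V/def2-TZVP, gives reaction energies of -49.2 kcal/mol for the 3-thienyl member and -48.8 kcal/mol for the methylthio member. By those values the two reaction energies are too close to rank.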